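How far along its path does the saddle point of this step lie, and does that go with its class: `C[C@@H:7](c1ccc(F)cc1)/[CH:4]=[CH:3]\[CH:5]=[CH2:2]>>C/[C:7](c1ccc(F)cc1)=[CH:4]/[CH:3]=[CH:5]\[CH3:2]`?

Start with the bonds that have to be made and broken: H7-C2 forms and H7-C7 breaks. The step drawn here, read from left to right, is a [1,5]-sigmatropic hydrogen shift.

Now let us read the two structures slowly, atom by atom. On the left, the chain runs C7, C4, C3, C5, C2, five carbons in a row. C7 is a saturated carbon, and it holds four different things: H7, a methyl group, a para-fluorophenyl group and C4. C4 and C3 share a double bond, drawn with C7 and C5 cis across it. C5 and C2 share the second double bond, and C2 is a methylene end with two hydrogens of its own. C4, C3 and C5 each carry one hydrogen and no other group.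

On the right, the same five carbons stand in the same order, and the former H7 sits on C2, which is now a methyl group. C7 keeps its methyl and para-fluorophenyl groups, and it carries no hydrogen any more. The double bonds have changed places as well. C7-C4 rises to a double bond and C3-C5 rises to a double bond, while C4-C3 drops to a single bond and C5-C2 drops to a single bond. That puts six bonds in play: one that forms, one that breaks and four that change order.

What, then, does this step bear at its reacting atoms? The carbon that gives up H7 carries the methyl group and the aromatic ring, and the carbon that receives H7 carries hydrogens alone. The fluorine stands on the ring, para to the ring carbon joined to C7, and it is on none of the reacting atoms. The neighbours of these two carbons, C4 and C5, bear one hydrogen each.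

The thing to watch along the path is H7 between C7 and C2: how much of H7-C2 has formed and how much of H7-C7 has gone at the saddle point.

A bond's progress is the share made of its change in Wiberg bond order from end to end of the path; the energies, electronic, in the gas phase, at B3LYP-D3(BJ)/def2-SVP, count from the minimum at the reactant end of the path. The barrier comes to 30.8 kcal/mol, the reaction energy to -7.0 kcal/mol. The saddle point has H7-C2 at 1.44 Å (bond order 0.46) and H7-C7 at 1.45 Å (bond order 0.45). The 508 steps of its class, computed alike, have a median of 49% for how far the two forming and breaking bonds have come at the saddle point, and eight of ten lie between 47% and 51%; here it is 50% on the mean: this step lies at the upper edge of that span, within a point of its end. Cut in two at their median reaction energy, -3.4 kcal/mol, these steps stand so: the half with the lower reaction energies has its saddle points at a median of 49%, the other half at 50%: within a point of each other: in this class the two halves do not part; this step is of the half with the lower reaction energies. Its class beside two others computed alike, in the order of their median reaction energies; each gives that median and the median of how far the bonds have come at the saddle points: a 1,3-dipolar cycloaddition of a nitrile sulfide to an alkyne, 205 steps: -75.4 kcal/mol, 18%; a 4 pi electrocyclic ring closure of a pentadienyl cation, 43 steps: -19.5 kcal/mol, 29%; this step's class, 508 steps: -3.4 kcal/mol, 49%. Eight of ten or more of the steps of this step's class keep within 2 points of its median; allow for as much on a next step of the class.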